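Question: for the step `O=[C:2]=[O:1].N#[C:8][CH:9]=O>>N#[C:8][C:2](=O)[O:1][CH:9]=O`, say which bonds change, what the transition state looks like, and what the step costs in energy.

Begin with the groups around the reacting atoms. In `N#[C:8][CH:9]=O` the carbon C8 belongs to a cyano group: it is triply bonded to nitrogen and singly bonded to C9. C9 is the carbon of a formyl group, so it carries one hydrogen and a doubly bonded oxygen. The other reactant, `O=[C:2]=[O:1]`, has C2 in the middle, doubly bonded to O1 and to a second oxygen. In the product `N#[C:8][C:2](=O)[O:1][CH:9]=O` the cyano carbon C8 is attached to C2, C2 keeps one doubly bonded oxygen, and O1 bridges C2 and the formyl carbon C9.

Setting the two drawings side by side gives the list of changes. C2-C8 forms. C9-O1 forms. C9-C8 breaks. C2-O1 drops to a single bond. The four atoms C2, O1, C9 and C8 make up a ring of four atoms at the transition state, and the carbon dioxide unit stands in the product between the cyano carbon and the formyl carbon.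

What are the three distances in that ring? The calculation gives lengths of 1.89 Å for C2-C8 and 1.89 Å for C9-O1 and 1.98 Å for C9-C8 at the transition state.

How far has each bond changed at the saddle point? A word on definitions is needed here: charges are IAO charges and bond orders are Wiberg bond orders in the IAO basis, at B3LYP-D3(BJ)/def2-SVP on the data set's geometries. For the breaking bond the calculation gives a C9-C8 bond order of 0.37 at the transition state, and C9-C8 has made 64% of its change in bond order. For the two forming bonds, C2-C8 has made 45% of its change in bond order, and C9-O1 has made 34% of its change in bond order. Setting the breaking bond against each forming one: at the transition state, C2-C8 is less advanced than C9-C8, and at the transition state, C9-O1 is less advanced than C9-C8. The bond within the carbon dioxide unit shows a C2-O1 bond order of 1.48 at the transition state.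

Where does the saddle point stand between the two sides? On average, the three forming and breaking bonds have made 48% of their change in bond order on average, and this is a central transition state.

How is charge spread over the ring? The calculation finds a charge of 0.61 e on C2 at the transition state and a charge of -0.40 e on O1. On the other partner it finds a charge of 0.38 e on C9 and a charge of -0.12 e on C8.

Now the energies, with the convention stated beforehand: unless something else is named, an energy here is an electronic energy at B3LYP-D3/TZVP in the gas phase, and a barrier is counted from the separate reactants, each as the data set optimised it on its own. The energies are the RGD1 data set's own, at B3LYP-D3/TZVP; the set assigned the saddle point to this reaction with a trained classifier and reports no path followed from it at a DFT level; bond orders and charges are ours, at B3LYP-D3(BJ)/def2-SVP on the data set's geometries. How high is the climb? The calculation gives a barrier in electronic energy at B3LYP-D3/TZVP in the gas phase (above the separate reactants, each as the data set optimised it on its own) that comes to 60.1 kcal/mol. How do the two sides compare? The calculation gives a reaction energy in electronic energy at B3LYP-D3/TZVP in the gas phase (between the molecules of the two sides, each as the data set optimised it on its own) that comes to 14.3 kcal/mol. For the way back, the calculation gives a reverse barrier of 45.8 kcal/mol in electronic energy at B3LYP-D3/TZVP in the gas phase (above the product as the data set optimised it on its own).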